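In the fluoro member, `F[C:7]([CH:5]=[CH2:1])=[CH2:3].C[C:4]#[C:8]C#N>>C[C:4]1=[C:8](C#N)[CH2:3][C:7](F)=[CH:5][CH2:1]1`, a fluorine sits on C7 of the diene `[CH2:1]=[CH:5][C:7](=[CH2:3])F`, and C7 is bonded to C3 and C5. The alkyne `C[C:4]#[C:8]C#N` carries a methyl group on C4 and a cyano group on C8. The ends of the diene, C1 and C3, are methylene ends: C1 forms a new bond to C4 and C3 forms a new bond to C8, closing a ring of six atoms. The bromo member has `[CH2:1]=[CH:5][C:7](=[CH2:3])Br` as its diene, with bromine on C7 and everything else unchanged. The one change therefore stands next to C3, an atom that forms a new bond, while C7 itself forms none.

What should the halogen do? The forecaster reasoned that the cyano group would make the alkyne electron-poor. The barrier should then hang on how high the occupied pi level of the diene would sit. Fluorine was expected to withdraw strongly through the sigma frame and to pull that level down. Bromine should withdraw less strongly. The forecaster concluded that the bromo member would have the lower barrier. The forecaster also guessed the width of the gap from the halogen's place one atom away from the bond-forming carbons.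

Here the level is ωB97M-V/def2-TZVP//B3LYP-D3(BJ)/def2-SVP in the gas phase, energies are told in electronic energy and a barrier is measured from the separated molecules, save where something else is named. On the order of the two members, the blind forecast that the bromo member would have the lower barrier holds: the barrier in electronic energy above the separated molecules at ωB97M-V/def2-TZVP//B3LYP-D3(BJ)/def2-SVP in the gas phase for the fluoro member, 24.6 kcal/mol, is higher than that for the bromo member, 23.3 kcal/mol. The blind forecast of 1.5 kcal/mol for the gap by which the bromo member would lie below the other, both barriers taken in electronic energy above the separated molecules at ωB97M-V/def2-TZVP//B3LYP-D3(BJ)/def2-SVP in the gas phase, came out 0.2 kcal/mol too large, which counts as a hit.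

What does the exchange on C7 do to the barrier? The barrier in electronic energy above the separated molecules at ωB97M-V/def2-TZVP//B3LYP-D3(BJ)/def2-SVP in the gas phase of the bromo member lies 1.3 kcal/mol below that of the fluoro member.

Where does the step end? The reaction energy in electronic energy between the separate, relaxed molecules of the two sides at ωB97M-V/def2-TZVP//B3LYP-D3(BJ)/def2-SVP in the gas phase for the bromo member, -65.1 kcal/mol, is lower than that for the fluoro member, -63.9 kcal/mol.

What do the two saddle points look like? The bond orders are of Wiberg's kind, in the IAO basis and the charges are IAO charges, at B3LYP-D3(BJ)/def2-SVP. At the saddle point of each member the reacting atoms form a ring of six atoms. The halogen stands beside C3, the end of the diene that bonds to C8, and the other new bond joins C1 to C4. C1-C4 at the transition state of the fluoro member, 2.19 Å, is shorter than C3-C8, 2.42 Å, while C3-C8 at the transition state of the bromo member, 2.39 Å, is longer than C1-C4, 2.22 Å. The two members are about the same in the C3-C8 distance, the charge on C1, the charge on C4 and the charge on C8, all at the transition state. The transition state is early in both members.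

Where do the two members part? On C3, the atom next to the halogen, the charge on C3 at the transition state of the bromo member, -0.25 e, is more positive than that at the transition state of the fluoro member, -0.30 e.

Does the charge on C3 at the transition state go along with the barrier in this pair?

In this pair the lower barrier in electronic energy above the separated molecules at ωB97M-V/def2-TZVP//B3LYP-D3(BJ)/def2-SVP in the gas phase goes with the less negative charge on C3 at the transition state.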